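Note to self on this one. The forecaster could see the structures, the bonds that change, the level, the medium and the question asked; it could see no number of the calculation. Start where it started, with the drawing: `Br/[CH:6]=[CH:1]/[CH:8]=[CH2:5].c1cc(C[CH:3]=[O:9])ccn1>>Br[C@@H:6]1[CH:1]=[CH:8][CH2:5][O:9][C@H:3]1Cc1ccncc1`. As drawn, from left to right, this step is a hetero-Diels-Alder reaction of a diene with a heterodienophile. Partner A is `[CH2:5]=[CH:8]/[CH:1]=[CH:6]/Br`, which bears C1, C5, C6 and C8, and partner B is `[O:9]=[CH:3]Cc1ccncc1`, which bears C3 and O9. Reading the labels off the drawing: C6 carries the bromine, and C5 is the methylene end of the chain. C3 is the carbonyl carbon of the aldehyde, and a methylene links it to the pyridine ring. Two bonds form, C6-C3 and C5-O9, and the product has a six-membered ring holding C6, C1, C8, C5, O9 and C3. In the same step C1-C8 rises to a double bond, while C6-C1, C8-C5 and C3-O9 each drop to a single bond.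

The forecaster reasoned that the aldehyde was an ordinary aliphatic one. It reasoned that the pyridylmethyl arm on C3 would do little electronically. The forecaster argued that bromine on C6 would weaken the nucleophilicity of the diene. The forecaster assumed an intrinsic penalty for an unactivated carbonyl with no catalyst, and it expected the loss of translational and rotational freedom to add an entropy cost. It guessed the barrier from these points. The forecaster reasoned that C5-O9 should be the shorter contact at the transition state, since a finished carbon-oxygen bond would be shorter than a carbon-carbon one. It expected bromine and the substituent on C3 to lengthen the C6-C3 contact somewhat. The forecaster judged that bond formation would stand midway along the path, and it concluded that the transition state would be central.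

Now the calculation. What follows is free energy (harmonic, 1 M) at ωB97M-V/def2-TZVP on geometries from B3LYP-D3(BJ)/def2-SVP in the gas phase, with each barrier counted from the separated molecules, wherever nothing else is named. Split by partner, the 27.1 kcal/mol of electronic energy to distort partner A, the 13.2 kcal/mol of electronic energy to distort partner B and the electronic interaction energy of -23.3 kcal/mol between them add up to the barrier of 17.0 kcal/mol in electronic energy above the separated molecules at B3LYP-D3(BJ)/def2-SVP in the gas phase. The calculation arrives at a barrier of 38.0 kcal/mol in free energy (harmonic, 1 M) above the separated molecules at ωB97M-V/def2-TZVP//B3LYP-D3(BJ)/def2-SVP in the gas phase. The blind forecast of 39.0 kcal/mol for the barrier in free energy (harmonic, 1 M) above the separated molecules at ωB97M-V/def2-TZVP//B3LYP-D3(BJ)/def2-SVP in the gas phase turned out 1.0 kcal/mol too high, which counts as a hit. For the step as a whole, the two sides differ by a reaction energy that comes to -13.6 kcal/mol in free energy (harmonic, 1 M) between the separate, relaxed molecules of the two sides at ωB97M-V/def2-TZVP//B3LYP-D3(BJ)/def2-SVP in the gas phase.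

Next, the geometry of the saddle point. The optimised structure has a C6-C3 distance of 2.10 Å at the transition state. The forecast of 2.20 Å for C6-C3 turned out 0.10 Å too long, which counts as a hit. On the oxygen side, the saddle point shows a C5-O9 distance of 1.99 Å, and the forecast of 2.05 Å for C5-O9 turned out 0.06 Å too long, which counts as a hit. For scale, the finished ring has a C6-C3 distance of 1.54 Å at the product end of the path and a C5-O9 distance of 1.41 Å.

What remains is the electronic look of the saddle point. Bond orders are Wiberg bond orders in the IAO basis and charges are IAO charges, at B3LYP-D3(BJ)/def2-SVP. The bond order of C6-C3 at the transition state, 0.44, is larger than that of C5-O9, 0.37. Along the carbon chain the computed structure has a bond order of 1.43 for C1-C8 at the transition state, a bond order of 1.40 for C6-C1 and a bond order of 1.44 for C8-C5. The carbonyl sits at a bond order of 1.45 for C3-O9. Charge moves between the partners as well: partner A has given up 0.17 e of charge at the transition state, and partner B has taken up 0.17 e of charge at the transition state. The frontier levels of the two partners leave a gap of 5.4 eV from the HOMO of partner A to the LUMO of partner B at B3LYP-D3(BJ)/def2-SVP and a gap of 5.6 eV from the HOMO of partner B to the LUMO of partner A at B3LYP-D3(BJ)/def2-SVP.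

Now the progress of the new bonds. C6-C3 stands at 45% of its change in bond order at the transition state, and C5-O9 stands at 39% of its change in bond order. The two forming bonds have made 42% of their change in bond order on average. The same structure carries a synchronicity of 0.93 at the transition state. The blind forecast that the transition state would be central holds: the saddle point is central.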